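What could the forecaster see, and what not? It had the two reactants, `C[C:1](C)(C)[OH:2]` and `N[CH:6]=[O:3]`, the product `C[C:1](C)(C)[O:3][CH:6](N)[OH:2]`, and the list of bonds that change. It had no geometry of the saddle point, no bond order and no energy.

What do the drawn structures say by themselves? C1 carries three methyl groups and the hydroxyl oxygen O2. C6 carries an amino group, one hydrogen and the doubly bonded oxygen O3. In the product the hydroxyl group sits on C6, and O3 bridges C1 and C6. So O2-C6 forms, C1-O3 forms, C1-O2 breaks, and C6-O3 drops to a single bond. The hydrogen on O2 is bonded to O2 on both sides. The reacting atoms C1, O2, C6 and O3 make a ring of four atoms at the transition state.

How did the forecaster reason toward the two contacts at C1? The forecaster reasoned that the small ring would force O3 to approach C1 from the same side from which O2 leaves. It expected that such an arrangement would allow no tight bonding at a carbon with three methyl groups. The forecaster pictured a cation-like C1 sitting between the two oxygens. It expected O2 to be largely bound to C6 by then, so that the breaking bond should be stretched well beyond a normal bond. The forming contact to O3 should, it thought, be of the same length.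

How did it come to the position of the transition state? The forecaster argued that the old bond at C1 would be essentially broken and the new one hardly formed. It pictured C1 roughly symmetrically placed between the oxygens, so it guessed a central transition state.

And the barrier? The forecaster reasoned that nothing would assist the leaving hydroxyl group, since no proton moves. It thought that the separation of charge would be expensive without a surrounding medium. It expected the three methyl groups to stabilise the cationic centre, so it guessed a value at the bottom of the range that it thought usual for four-centre exchanges.

The energies are electronic energies at B3LYP-D3/TZVP in the gas phase, each side as the set optimised it, each molecule on its own: the energies and the saddle point come from the RGD1 data set, which assigned the saddle point to this reaction with a trained classifier and reports no path followed from it at a DFT level. Ours are the bond orders (Wiberg, IAO basis) and the IAO charges, at B3LYP-D3(BJ)/def2-SVP on the set's geometries.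

How long is the breaking bond at the saddle point? The optimised structure has C1-O2 at 2.43 Å at the transition state. On that distance, the forecast of 2.50 Å for C1-O2 came out 0.07 Å too long, which counts as a hit.

And the new contact from C1 to the former carbonyl oxygen? The same structure shows C1-O3 at 2.59 Å. The forecast of 2.50 Å for C1-O3 came out 0.09 Å too short, which counts as a hit.

What of the remaining new bond? The geometry places O2-C6 at 1.53 Å, and the bond-order analysis finds O2-C6 with a bond order of 0.75. Beside it stands C6-O3 with a bond order of 1.29.

How far has each bond come? For the pair at O2: C1-O2 has made 80% of its change in bond order, and O2-C6 has made 79% of its change in bond order. For the other bond at C1, C1-O3 has made 24% of its change in bond order. On average the three forming and breaking bonds stand at 61% of their change in bond order. Where the saddle point lies between the two sides is then the question: the blind forecast that the transition state would be central does not hold: the saddle point is late.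

How do the two sides compare in energy? The calculation gives a reaction energy that comes to 8.1 kcal/mol. For the way back it gives a reverse barrier above the product that comes to 63.3 kcal/mol.

How high is the climb in the forward direction? The data set's energies yield a barrier of 71.3 kcal/mol above the separate reactants. As to this height, the blind forecast of 60.0 kcal/mol for the barrier came out 11.3 kcal/mol too low.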